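Student: How high is the barrier of this step, and how far does the number differ from one level of theory to another?

Tutor: Begin with the ring of atoms in which the bonds change, and read it off the reaction as drawn: `C1CC12[CH:4]=[CH:5][CH:1]=[CH:6]2.C[C:3](C1CC1)=[S:7]>>C[C@@:3]1(C2CC2)[C@@H:4]2C3(CC3)[C@@H:6]([CH:1]=[CH:5]2)[S:7]1`. As drawn, from left to right, this step is a hetero-Diels-Alder reaction of a diene with a thiocarbonyl compound. The molecule `[CH:5]1=[CH:4]C2([CH:6]=[CH:1]1)CC2` has a five-membered ring, and one of its carbons is shared with a three-membered ring. C4 and C6 are both joined to that shared carbon. C4-C5 and C1-C6 are drawn double, and C5-C1 is drawn single. In the partner `C[C:3](=[S:7])C1CC1`, C3 carries a methyl group and a cyclopropyl group and is doubly bonded to S7. C4-C3 and C6-S7 are the two bonds that form. C3-S7, C4-C5 and C1-C6 each drop to a single bond, and C5-C1 rises to a double bond. At the saddle point the reacting atoms C3, C4, C5, C1, C6 and S7 form a ring of six atoms, and its shape is exo.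

That saddle point and the minima on both sides were optimised at B3LYP-D3(BJ)/def2-SVP. Every other level here is a single point on those geometries. So two questions are open. How high is the barrier at each level, and what reaction energy goes with it? And how large is the shift against the geometry's own level?

The setting, unless another is named: electronic energy, B3LYP-D3(BJ)/def2-SVP, the gas phase, with a barrier measured from the separated molecules. The optimisation itself gives a barrier of 7.6 kcal/mol above the separated molecules, in electronic energy at B3LYP-D3(BJ)/def2-SVP in the gas phase. For the step as a whole, it gives a reaction energy of -20.6 kcal/mol between the separate, relaxed molecules of the two sides, in electronic energy at B3LYP-D3(BJ)/def2-SVP in the gas phase.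

Open the round of single points with B3LYP/6-31G(d). Here the saddle point stands at a barrier of 20.9 kcal/mol above the separated molecules, in electronic energy at B3LYP/6-31G(d)//B3LYP-D3(BJ)/def2-SVP in the gas phase. The two sides of the reaction are separated by a reaction energy of -5.3 kcal/mol between the separate, relaxed molecules of the two sides, in electronic energy at B3LYP/6-31G(d)//B3LYP-D3(BJ)/def2-SVP in the gas phase. Set against B3LYP-D3(BJ)/def2-SVP, B3LYP/6-31G(d)//B3LYP-D3(BJ)/def2-SVP raises the barrier, counted from the separated molecules, by 13.3 kcal/mol; both barriers are in electronic energy in the gas phase.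

Now take M06-2X/def2-TZVP. The calculation has a barrier of 13.4 kcal/mol above the separated molecules, in electronic energy at M06-2X/def2-TZVP//B3LYP-D3(BJ)/def2-SVP in the gas phase. Beside it stands a reaction energy of -19.4 kcal/mol between the separate, relaxed molecules of the two sides, in electronic energy at M06-2X/def2-TZVP//B3LYP-D3(BJ)/def2-SVP in the gas phase. Set against B3LYP-D3(BJ)/def2-SVP, M06-2X/def2-TZVP//B3LYP-D3(BJ)/def2-SVP raises the barrier, counted from the separated molecules, by 5.8 kcal/mol; both barriers are in electronic energy in the gas phase.

The next name is ωB97M-V/def2-TZVP. The same geometries yield a barrier of 13.0 kcal/mol above the separated molecules, in electronic energy at ωB97M-V/def2-TZVP//B3LYP-D3(BJ)/def2-SVP in the gas phase. For the two sides, the figure is a reaction energy of -23.4 kcal/mol between the separate, relaxed molecules of the two sides, in electronic energy at ωB97M-V/def2-TZVP//B3LYP-D3(BJ)/def2-SVP in the gas phase. Set against B3LYP-D3(BJ)/def2-SVP, ωB97M-V/def2-TZVP//B3LYP-D3(BJ)/def2-SVP raises the barrier, counted from the separated molecules, by 5.4 kcal/mol; both barriers are in electronic energy in the gas phase.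

Two single points remain. The first gives a barrier of 14.2 kcal/mol above the separated molecules, in electronic energy at ωB97X-D/6-311+G(d,p)//B3LYP-D3(BJ)/def2-SVP in the gas phase. With it comes a reaction energy of -21.0 kcal/mol between the separate, relaxed molecules of the two sides, in electronic energy at ωB97X-D/6-311+G(d,p)//B3LYP-D3(BJ)/def2-SVP in the gas phase. Set against B3LYP-D3(BJ)/def2-SVP, ωB97X-D/6-311+G(d,p)//B3LYP-D3(BJ)/def2-SVP raises the barrier, counted from the separated molecules, by 6.6 kcal/mol; both barriers are in electronic energy in the gas phase. The second gives a barrier of 15.9 kcal/mol above the separated molecules, in electronic energy at ωB97X-D/def2-TZVP//B3LYP-D3(BJ)/def2-SVP in the gas phase. With it comes a reaction energy of -19.5 kcal/mol between the separate, relaxed molecules of the two sides, in electronic energy at ωB97X-D/def2-TZVP//B3LYP-D3(BJ)/def2-SVP in the gas phase. Set against B3LYP-D3(BJ)/def2-SVP, ωB97X-D/def2-TZVP//B3LYP-D3(BJ)/def2-SVP raises the barrier, counted from the separated molecules, by 8.3 kcal/mol; both barriers are in electronic energy in the gas phase.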